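`[CH2:3]1[C@H]2N(c3cc4c(cc3)CN(CC4)S(N(Cc3c(cccc3Cl)F)C)(=O)=O)[C@@H]([CH2:4][N:5]1[C:1]([CH3:2])=[O:6])C2`

Around the ring nitrogen N5 sit the acetyl group, with its methyl C2 and its carbonyl oxygen O6, and the ring methylenes C3 and C4. Each methylene runs to a bridgehead carbon, and those bridgeheads are tied together by a further methylene and by a nitrogen that carries an aromatic ring. Farther out lie a fused ring system and a sulfamide bearing a benzyl group with chloro and fluoro substituents.

`[CH2:3]1[C@H]2N(c3cc4c(cc3)CN(CC4)S(N(Cc3c(cccc3Cl)F)C)(=O)=O)[C@@H]([CH2:4][N:5]1[C:1]([CH3:2])=[O:6])C2`

The moving part is the bond C1-N5, which joins the acetyl carbon to the ring nitrogen. No bond forms or breaks: this is a turn about the bond from carbon to nitrogen of a tertiary amide. The side of O6 is held by C3 at the start and by C4 at the end. The origin of energies and geometries is a neural network potential named OrbMol v2.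

The forecaster saw the drawing, the kind of step and a note on the starting form, and no number. It reasoned that C3 and C4 differed only through the remote arrangement of the bridged aryl amine, and it took start and end to be almost equal in energy. It placed the cost of the climb in the lost overlap between the N5 lone pair and the carbonyl, with the acetyl plane standing roughly perpendicular to the C3-N5-C4 plane and N5 puckering to turn that lone pair into the carbonyl plane. It began from a simple dialkyl acetamide in the gas phase, with nothing around the molecule to support its polar ground state. It then shaved that figure a little: the clash between the acetyl methyl and a flanking methylene eased on twisting, although the bicycle pinned C3 and C4 back and kept the relief modest, and ring strain made N5 somewhat willing to pucker. It set the aryl and sulfamide parts aside as too far away to matter. Along C1-N5 it pictured the partial double bond giving way to something near a single bond between a carbonyl carbon and a pyramidal amine nitrogen.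

Gas-phase electronic energy is meant, counted from the starting form. The computation shows a climb of 18.9 kcal/mol to the saddle point. The path was followed from one starting conformer. The guess for the barrier, 15.0 kcal/mol, turned out 3.9 kcal/mol too low. The end lies at -0.3 kcal/mol against the start, which counts as level. OrbMol v2 was built to copy ωB97M-V/def2-TZVPD.

Now for the bond itself. C1-N5 is 1.44 Å in the transition structure, against 1.36 Å at the start and 1.36 Å at the end. On the axis at the saddle point the forecaster offered 1.45 Å, which is 0.01 Å too long. The sum of the three bond angles at N5 is 360° at the start, about 340° at the transition state and 360° at the end. Within the acetyl group, C1-C2 comes to 1.50 Å in the transition structure, against 1.51 Å at the start and 1.51 Å at the end, and C1-O6 measures 1.20 Å in the transition state, against 1.22 Å at the start and 1.22 Å at the end. At the transition state the dihedral angle O6-C1-N5-C3 comes to 67°; it is about 5° at the start and about 180° at the end. At the saddle point the dihedral angle O6-C1-N5-C4 comes to -67°; it is about 180° at the start and about -5° at the end. At the saddle point C3 and C4 straddle the carbonyl plane and lean toward O6. Only one of the two paths over the top was computed.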